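Question: how does carbon monoxide `[C-:7]#[O+:1]` insert into the ring of `[H]/N=C1\C[CH2:9][C:4]1(C)[OH:3]` to give `[H]/N=C(\C[CH2:9][CH:7]=[O:1])[C:4](C)=[O:3]`, and what does the path look like from one end to the other?

Four bonds have to be made or broken. C7-H3 forms and C9-C7 forms, both on the carbon atom of carbon monoxide. O3-H3 breaks and C9-C4 breaks, both in the ring compound. In the drawn reactant, C4 is a ring carbon that bears a methyl group and the hydroxyl group made of O3 and H3, and C9 is the methylene group next to it in the four-membered ring. In the drawn product the ring is open, C9 carries an aldehyde group built from C7, H3 and O1, C7-O1 drops from a triple to a double bond, and C4-O3 rises to a double bond of a ketone. C7 thus takes up one atom from each side of the bond that opens. Five of the six named atoms form a ring at the saddle point, namely C7, H3, O3, C4 and C9, while O1 stands outside that ring.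

Three things are open. Where do the four bonds stand at the two ends of the path? Where on the path does the transition state lie? Do the four bonds change in one go or in separate phases, and how high is the barrier?

Two conventions are needed to follow the path: by bond order is meant the Wiberg bond order in the IAO basis, and the level is B3LYP-D3(BJ)/def2-SVP in the gas phase and the energies are given in electronic energy, unless something else is named; a barrier is counted from the complex of the two partners.

At the reactant end, look at the distance of C7 from H3 and from C9, and at the two bonds of the ring compound that are to go: at 2% of the stretch of the path in which the bonds change the electronic energy at B3LYP-D3(BJ)/def2-SVP in the gas phase is 21.2 kcal/mol above the complex of the two partners, with C7-H3 at 1.92 Å (bond order 0.08), C9-C7 at 2.60 Å (0.04), O3-H3 at 0.97 Å (0.79), C9-C4 at 1.74 Å (0.88).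

The next thing to locate is the saddle point, and the calculation finds that the transition state comes at 56% of the stretch of the path in which the bonds change. By another yardstick, judged by how far the bond changes have come, the transition state is central. How do the bonds compare there? For the ring bond and its replacement, C9-C4 is further along than C9-C7 at the transition state. For the ring bond and the hydroxyl bond, at the transition state, C9-C4 is further along than O3-H3. For the two bonds to the migrating hydrogen, O3-H3 and C7-H3 are about equally far along at the transition state. As for phases, along the path the bonds change in one stage.

The top of the path is a 49.2 kcal/mol barrier in electronic energy above the complex of the two partners at B3LYP-D3(BJ)/def2-SVP in the gas phase. On the same geometries the second method yields a 61.7 kcal/mol barrier in electronic energy above the complex of the two partners at ωB97M-V/def2-TZVP//B3LYP-D3(BJ)/def2-SVP in the gas phase.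

What remains is the product end, where the aldehyde group on C9 and the gap between C9 and C4 are the things to inspect: at 100% of the stretch of the path in which the bonds change the electronic energy at B3LYP-D3(BJ)/def2-SVP in the gas phase is 4.2 kcal/mol above the complex of the two partners, with C7-H3 at 1.12 Å (bond order 0.87), C9-C7 at 1.74 Å (0.88), O3-H3 at 1.80 Å (0.04), C9-C4 at 2.59 Å (0.02).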